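The reactant `CO[C:7]([O:2][C@@H:9](c1cccc(Cl)c1)[CH:4]=[CH2:8])=[CH2:5]` carries a methoxy group on C7, which also holds O2 and the methylene end C5. O2 leads to C9, which bears a meta-chlorophenyl ring and the vinyl group made of C4 and C8. The step as drawn is `CO[C:7]([O:2][C@@H:9](c1cccc(Cl)c1)[CH:4]=[CH2:8])=[CH2:5]>>CO[C:7](=[O:2])[CH2:5][CH2:8]/[CH:4]=[CH:9]\c1cccc(Cl)c1`. The step drawn here, read from left to right, is a Claisen-type [3,3]-sigmatropic rearrangement of an allyl vinyl or allyl aryl ether, sulfide or amine. The new bond C5-C8 forms and O2-C9 breaks. C7-O2 rises to a double bond and C9-C4 rises to a double bond. C5-C7 drops to a single bond and C4-C8 drops to a single bond. At the transition state the reacting atoms form a ring of six atoms in the boat form.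

The forecaster reasoned that the methoxy group should push density onto C5 and lower the barrier relative to a plain allyl vinyl ether. It reasoned that the aryl ring on C9 should stabilise the positive and radical character developing there as the carbon-oxygen bond breaks. The forecaster thought that the meta chlorine would have only a mild withdrawing influence. The forecaster judged that the boat should lie above the corresponding chair. The forecaster argued that the step should run downhill, since a weak carbon-oxygen single bond and a carbon-carbon pi bond would give way to a strong carbonyl pi bond and a new carbon-carbon sigma bond. It expected the new alkene to gain conjugation with the aryl ring, though the cis arrangement should cost some of it.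

How high the step climbs is the next question. Energies are given in electronic energy at ωB97M-V/def2-TZVP//B3LYP-D3(BJ)/def2-SVP in the gas phase, unless something else is named, and a barrier is counted from the reactant at its lowest located minimum. The calculation gives a barrier of 27.8 kcal/mol in electronic energy above the reactant at its lowest located minimum at ωB97M-V/def2-TZVP//B3LYP-D3(BJ)/def2-SVP in the gas phase. The blind forecast of 29.0 kcal/mol for the barrier in electronic energy above the reactant at its lowest located minimum at ωB97M-V/def2-TZVP//B3LYP-D3(BJ)/def2-SVP in the gas phase was 1.2 kcal/mol too high, which counts as a hit.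

That figure is the bare electronic energy, and the other kinds of energy come next in turn. The first correction brings a barrier of 26.5 kcal/mol in electronic energy with zero-point energy above the reactant at its lowest located minimum at ωB97M-V/def2-TZVP//B3LYP-D3(BJ)/def2-SVP in the gas phase. Thermal terms then bring a barrier of 26.2 kcal/mol in enthalpy above the reactant at its lowest located minimum at ωB97M-V/def2-TZVP//B3LYP-D3(BJ)/def2-SVP in the gas phase. Entropy enters with a barrier of 27.3 kcal/mol in free energy (harmonic, 1 atm) above the reactant at its lowest located minimum at ωB97M-V/def2-TZVP//B3LYP-D3(BJ)/def2-SVP in the gas phase. The treatment of the low modes brings a barrier of 26.9 kcal/mol in free energy (low modes after Grimme, 1 atm) above the reactant at its lowest located minimum at ωB97M-V/def2-TZVP//B3LYP-D3(BJ)/def2-SVP in the gas phase. A standard state is the reference concentration or pressure at which a free energy is quoted for a dissolved or gaseous species. The molar reference, with harmonic modes, brings a barrier of 27.3 kcal/mol in free energy (harmonic, 1 M) above the reactant at its lowest located minimum at ωB97M-V/def2-TZVP//B3LYP-D3(BJ)/def2-SVP in the gas phase. With the Grimme treatment it brings a barrier of 26.9 kcal/mol in free energy (low modes after Grimme, 1 M) above the reactant at its lowest located minimum at ωB97M-V/def2-TZVP//B3LYP-D3(BJ)/def2-SVP in the gas phase.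

The geometries now stay fixed while the level of theory changes. The barrier in electronic energy above the reactant at its lowest located minimum in the gas phase, always with the saddle point and the minima on both sides as optimised at B3LYP-D3(BJ)/def2-SVP, comes to 21.2 kcal/mol at B3LYP-D3(BJ)/def2-SVP, 27.9 kcal/mol at M06-2X/6-311+G(d,p), 28.5 kcal/mol at M06-2X/def2-TZVP, 28.0 kcal/mol at ωB97X-D/def2-SVP and 27.8 kcal/mol at ωB97M-V/def2-TZVP. Set against B3LYP-D3(BJ)/def2-SVP, M06-2X/6-311+G(d,p)//B3LYP-D3(BJ)/def2-SVP raises the barrier, counted from the reactant at its lowest located minimum, by 6.7 kcal/mol, both in electronic energy in the gas phase. In the same comparison, set against B3LYP-D3(BJ)/def2-SVP, M06-2X/def2-TZVP//B3LYP-D3(BJ)/def2-SVP raises the barrier, counted from the reactant at its lowest located minimum, by 7.3 kcal/mol, both in electronic energy in the gas phase. Finally, set against B3LYP-D3(BJ)/def2-SVP, ωB97X-D/def2-SVP//B3LYP-D3(BJ)/def2-SVP raises the barrier, counted from the reactant at its lowest located minimum, by 6.8 kcal/mol, both in electronic energy in the gas phase.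

What remains is where the step leads. The calculation yields a -35.3 kcal/mol reaction energy in electronic energy between the separate, relaxed molecules of the two sides at ωB97M-V/def2-TZVP//B3LYP-D3(BJ)/def2-SVP in the gas phase. The blind forecast of -27.0 kcal/mol for the reaction energy in electronic energy between the separate, relaxed molecules of the two sides at ωB97M-V/def2-TZVP//B3LYP-D3(BJ)/def2-SVP in the gas phase was 8.3 kcal/mol too high. The path itself ends with a -40.7 kcal/mol reaction energy in electronic energy between the minima at the two ends of the path at ωB97M-V/def2-TZVP//B3LYP-D3(BJ)/def2-SVP in the gas phase. The geometry search has a -41.0 kcal/mol reaction energy in electronic energy between the minima at the two ends of the path at B3LYP-D3(BJ)/def2-SVP in the gas phase.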